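A: In `C[c:9]1[n:2][n:5](-c2cccc(-c3ccoc3)c2)[c:3](=O)[o:1]1>>C[C:9]#[N+:2][N-:5]c1cccc(-c2ccoc2)c1.O=[C:3]=[O:1]` a methyl group sits on C9, and N5 carries an aryl group: a phenyl ring with a furan ring at its meta position. C3, next to N5, bears the exocyclic carbonyl oxygen, and O1 links C3 to C9.

B: What does the heterocycle contain?

A: Five atoms make up the heterocycle: two carbons, two nitrogens and one oxygen.

B: Which part leaves?

A: C3 with its two oxygens, the exocyclic one and O1. On the right-hand side they stand as carbon dioxide. The other fragment is the nitrile imine `C[C:9]#[N+:2][N-:5]c1cccc(-c2ccoc2)c1`, which keeps the methyl group on C9 and the aryl group on N5.

B: Which bonds have to go for that?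

A: Two ring bonds break, C9-O1 and N5-C3. No bond forms between atoms that were apart.

B: And the bonds that stay?

A: C9-N2 rises to a triple bond in the drawn product, and C3-O1 rises to a double bond. The link between N2 and N5 is drawn single on both sides of the arrow, with a formal plus on N2 and a formal minus on N5.

B: Do those formal charges cancel?

A: They do, and the nitrile imine is neutral overall, as the ring was. The atoms C9, N2 and N5 stay joined as a chain, with the methyl group at one end and the aryl group at the other.

B: Does the aryl group take part?

A: The phenyl ring and the furan ring appear unchanged on the right-hand side, and none of their bonds is among those that break.

B: How high is the saddle point between the ring and the two fragments?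

A: No structure was relaxed in a solvent: each number there rests on single points at the gas-phase geometries and is set against the gas phase; energies are electronic, at B3LYP-D3(BJ)/def2-SVP, the barrier counted from the minimum at the reactant end of the path; 0.5 kcal/mol or less counts as about the same. In the calculation, the loss of carbon dioxide from the ring carries a barrier of 54.0 kcal/mol in the gas phase.

B: That saddle point links the ring at one end of the path to the two fragments at the other.

A: The conductor-like model lowers the barrier by 4.2 kcal/mol in acetonitrile and lowers it by 2.2 kcal/mol in toluene.

B: SMD lowers the barrier by 4.0 kcal/mol in acetonitrile and lowers it by 2.0 kcal/mol in toluene.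

A: Which of the two continuum models is used, the conductor-like one or SMD, moves the barrier by no more than 0.5 kcal/mol for either solvent.

B: By charge is meant the IAO charge.

A: The labelled atoms are the five ring atoms: C9 with the methyl group, N2 beside it, N5 with the aryl group, the carbonyl carbon C3, and O1 between C3 and C9; at them C9-O1 and N5-C3 break, C9-N2 rises to a triple bond and C3-O1 rises to a double bond.

B: The labelled atoms bear about as much charge, whatever its sign, at the transition state as at the reactant end of the path.

A: In every 100 steps computed alike whose labelled atoms bear about as much charge, signs aside, at the transition state, acetonitrile in the conductor-like model lowers the barrier in 46, raises it in 18 and leaves it about the same in 36: this step belongs to the 46 with the lower barrier; in SMD acetonitrile lowers this step's barrier.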